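The drawing is `Clc1ccccc1[N:4]=[N+:3]=[N-:1].c1coc([C:8]#[CH:6])c1>>Clc1ccccc1-[n:4]1[n:3][n:1][cH:6][c:8]1-c1ccco1`, and the bonds to make are N4-C8 and N1-C6. Nothing breaks outright. N4 carries the chlorine-bearing benzene ring, C8 carries the furan ring and C6 carries a hydrogen. C8-C6 is a triple bond on the left and a ring bond on the right, and N4-N3 and N3-N1 are drawn double on the left and as ring bonds on the right. The product has a five-membered ring of three nitrogens and two carbons. As drawn, from left to right, this step is a 1,3-dipolar cycloaddition of an azide to an alkyne.

The saddle point and the minima on both sides were optimised at B3LYP-D3(BJ)/def2-SVP, and each other level here is a single point on those structures. As someone planning this coupling, I want plain answers to a few questions. How high is the barrier to joining the azide to the alkyne? How far does that number differ from level to level? And what does the whole step come to, from the two starting molecules to the ring product?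

What follows is electronic energy at B3LYP-D3(BJ)/def2-SVP in the gas phase, with each barrier counted from the separated molecules, wherever nothing else is named. The three single points come one at a time. To begin, going from B3LYP-D3(BJ)/def2-SVP to PBE0-D3(BJ)/def2-TZVP//B3LYP-D3(BJ)/def2-SVP, in electronic energy in the gas phase, raises the barrier, counted from the separated molecules, by 2.5 kcal/mol. Next in line, going from B3LYP-D3(BJ)/def2-SVP to ωB97M-V/def2-TZVP//B3LYP-D3(BJ)/def2-SVP, in electronic energy in the gas phase, raises the barrier, counted from the separated molecules, by 5.6 kcal/mol. With the third single point, going from B3LYP-D3(BJ)/def2-SVP to ωB97X-D/def2-TZVP//B3LYP-D3(BJ)/def2-SVP, in electronic energy in the gas phase, raises the barrier, counted from the separated molecules, by 7.7 kcal/mol.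

Now the barriers themselves, in the same order, for anyone who wants a figure to write down. The level of the structures gives an 11.2 kcal/mol barrier at B3LYP-D3(BJ)/def2-SVP in the gas phase, in electronic energy, above the separated molecules. Then comes a 13.7 kcal/mol barrier at PBE0-D3(BJ)/def2-TZVP//B3LYP-D3(BJ)/def2-SVP in the gas phase, in electronic energy, above the separated molecules. The next single point has a 16.8 kcal/mol barrier at ωB97M-V/def2-TZVP//B3LYP-D3(BJ)/def2-SVP in the gas phase, in electronic energy, above the separated molecules. The third one has an 18.9 kcal/mol barrier at ωB97X-D/def2-TZVP//B3LYP-D3(BJ)/def2-SVP in the gas phase, in electronic energy, above the separated molecules.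

That leaves the far end of the path, where the ring is closed. The level of the structures gives a -72.3 kcal/mol reaction energy at B3LYP-D3(BJ)/def2-SVP in the gas phase, in electronic energy, between the separate, relaxed molecules of the two sides. Then comes a -76.0 kcal/mol reaction energy at PBE0-D3(BJ)/def2-TZVP//B3LYP-D3(BJ)/def2-SVP in the gas phase, in electronic energy, between the separate, relaxed molecules of the two sides. The next single point has a -74.4 kcal/mol reaction energy at ωB97M-V/def2-TZVP//B3LYP-D3(BJ)/def2-SVP in the gas phase, in electronic energy, between the separate, relaxed molecules of the two sides. The third one has a -72.9 kcal/mol reaction energy at ωB97X-D/def2-TZVP//B3LYP-D3(BJ)/def2-SVP in the gas phase, in electronic energy, between the separate, relaxed molecules of the two sides.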